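What has to happen to the bonds in `FC(F)(F)[C:3]([O:7][C@@H:4](C1CC1)[CH:9]=[CH2:6])=[NH:5]>>FC(F)(F)[C:3](=[O:7])[NH:5][CH2:6]/[CH:9]=[CH:4]\C1CC1`, and what barrier does this step carry?

The bond to make is N5-C6, and the bond to break is O7-C4. As drawn, from left to right, this step is a [3,3]-sigmatropic rearrangement of an allylic imidate to an amide (the Overman type).

Let us read the reactant atom by atom. C3 is the imidate carbon: it carries a trifluoromethyl group, a double bond to N5 and a single bond to O7. N5 bears one hydrogen. O7 links C3 to C4, a stereocentre that bears one hydrogen, a cyclopropyl ring and a vinyl group made up of C9 and C6. C6 is the methylene end of that vinyl group. Follow the chain from N5 through C3, O7, C4 and C9 to C6: it has six atoms, and the new bond joins its two ends.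

Four other bonds change their order. C3-O7 rises to a double bond, and N5-C3 drops to a single bond. C4-C9 rises to a double bond, and C9-C6 drops to a single bond. The transition state in the calculation is a chair: at the saddle point the reacting atoms form a ring of six atoms.

The product is an amide, with the carbonyl group at C3 and a new bond from its nitrogen, N5, to the methylene carbon C6. The new double bond between C9 and C4 is drawn with C6 and the cyclopropyl ring on the same side, and C4 is no longer a stereocentre.

Counted from the reactant at its lowest located minimum: electronic energies, gas phase, geometries from B3LYP-D3(BJ)/def2-SVP throughout. +5.4 kcal/mol: by so much this step's barrier moves from B3LYP-D3(BJ)/def2-SVP, 30.4 kcal/mol, to ωB97M-V/def2-TZVP, 35.8 kcal/mol. Among the 85 steps of its class computed alike the median move is +5.4 kcal/mol; between +4.3 kcal/mol and +6.4 kcal/mol lie eight of ten: this step lies inside that span. For a next step of this class computed alike: add the class's median to the barrier at B3LYP-D3(BJ)/def2-SVP and allow for 1.1 kcal/mol: so near the sum came to the barrier at ωB97M-V/def2-TZVP in eight of ten or more of these steps. Tried on this step: 35.8 kcal/mol expected, 35.8 kcal/mol found at ωB97M-V/def2-TZVP: off by 0.0 kcal/mol, inside the allowance.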